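I read the drawing before anything else: `C/[C:4]([N:3]=[N+:6]=[N-:7])=[N:2]\C1CCC1>>C[c:4]1[n:3][n:6][n:7][n:2]1C1CCC1`. C4 bears a methyl group. N2 bears the cyclobutyl ring. N3 joins C4 to the azide chain, and N7 stands at the far end of that chain. The one new bond is N2-N7. The drawn product holds a five-membered ring of four nitrogens and one carbon.

The step drawn here, read from left to right, is an azide-tetrazole ring closure.

Now the forecast from the structures alone. The forecaster reasoned that the lone pair on N2 would already face the azide, with no costly inversion needed. It reasoned that a rotation about C4-N3 would bring the azide into position. It expected the bending of the azide unit to be the main cost. The methyl group on C4 was expected to help a little, and the cyclobutyl group was expected to stay out of the way. For the energy of the whole step, the forecaster reasoned that an aromatic ring and a new sigma bond would outweigh the lost azide pi bonding and the small ring angles. It expected the closed form to lie clearly but not enormously below the open one.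

Now I ask how high the climb is. Unless something else is named, an energy here is an electronic energy at ωB97M-V/def2-TZVP on geometries from B3LYP-D3(BJ)/def2-SVP in the gas phase, and a barrier is counted from the reactant at its lowest located minimum. I start from the bare electronic count, and the calculation arrives at a 13.7 kcal/mol barrier in electronic energy above the reactant at its lowest located minimum at ωB97M-V/def2-TZVP//B3LYP-D3(BJ)/def2-SVP in the gas phase. The blind forecast of 17.0 kcal/mol for the barrier in electronic energy above the reactant at its lowest located minimum at ωB97M-V/def2-TZVP//B3LYP-D3(BJ)/def2-SVP in the gas phase lies 3.3 kcal/mol over the calculated value.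

I go through the kinds of energy one at a time. Zero-point energy is the vibrational energy that a molecule keeps even in its lowest state. Including it, I get a 13.2 kcal/mol barrier in electronic energy with zero-point energy above the reactant at its lowest located minimum at ωB97M-V/def2-TZVP//B3LYP-D3(BJ)/def2-SVP in the gas phase. Enthalpy comes next, with a 12.7 kcal/mol barrier in enthalpy above the reactant at its lowest located minimum at ωB97M-V/def2-TZVP//B3LYP-D3(BJ)/def2-SVP in the gas phase. For free energy I have a 13.8 kcal/mol barrier in free energy (harmonic, 1 atm) above the reactant at its lowest located minimum at ωB97M-V/def2-TZVP//B3LYP-D3(BJ)/def2-SVP in the gas phase. Changing the standard state, I have a 13.8 kcal/mol barrier in free energy (harmonic, 1 M) above the reactant at its lowest located minimum at ωB97M-V/def2-TZVP//B3LYP-D3(BJ)/def2-SVP in the gas phase. Treating the low modes separately, I arrive at a 13.7 kcal/mol barrier in free energy (low modes after Grimme, 1 atm) above the reactant at its lowest located minimum at ωB97M-V/def2-TZVP//B3LYP-D3(BJ)/def2-SVP in the gas phase. That treatment in the other standard state leaves me with a 13.7 kcal/mol barrier in free energy (low modes after Grimme, 1 M) above the reactant at its lowest located minimum at ωB97M-V/def2-TZVP//B3LYP-D3(BJ)/def2-SVP in the gas phase.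

From where do I count? A single molecule reacts here. The count can also open elsewhere, and there I get a 13.7 kcal/mol barrier in electronic energy above the minimum at the reactant end of the path at ωB97M-V/def2-TZVP//B3LYP-D3(BJ)/def2-SVP in the gas phase.

Where does the step lead? I note a reaction energy in electronic energy between the minima at the two ends of the path at B3LYP-D3(BJ)/def2-SVP in the gas phase that comes to -17.4 kcal/mol. The path ends on a reaction energy in electronic energy between the minima at the two ends of the path at ωB97M-V/def2-TZVP//B3LYP-D3(BJ)/def2-SVP in the gas phase that comes to -23.3 kcal/mol. The calculation reports a reaction energy in electronic energy between the separate, relaxed molecules of the two sides at ωB97M-V/def2-TZVP//B3LYP-D3(BJ)/def2-SVP in the gas phase that comes to -23.3 kcal/mol. The blind forecast of -16.0 kcal/mol for the reaction energy in electronic energy between the separate, relaxed molecules of the two sides at ωB97M-V/def2-TZVP//B3LYP-D3(BJ)/def2-SVP in the gas phase lies 7.3 kcal/mol over the calculated value.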